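Two bonds have to be made in `CC(=O)[CH:6]=[N+:3]=[N-:8].CC[CH:9]=[C:2](C)C>>CC[C@H:9]1[N:8]=[N:3][C@H:6](C(C)=O)[C:2]1(C)C`: C6-C2 and N8-C9. Let us walk round the atoms. C6 carries the carbonyl group and one hydrogen, N3 has the formal plus charge, and N8 has the formal minus charge. In the other molecule, C2 bears two methyl groups, and C9 bears an ethyl group and one hydrogen. C6-N3 drops to a single bond, and C2-C9 drops to a single bond. Between N3 and N8 the drawing has a double bond on both sides. The two new bonds close a ring of five atoms in the product, running C6, N3, N8, C9, C2.

The step drawn here, read from left to right, is a 1,3-dipolar cycloaddition of a diazo compound to an alkene.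

We locate the saddle point and the minima on both sides at B3LYP-D3(BJ)/def2-SVP. At the saddle point the reacting atoms form a ring of five atoms, and the structure is s-trans at the carbonyl group on C6. Every other level here is a single point on those optimised structures. So what are our questions? How high does this saddle point stand? What do the other levels give for it, and for the reaction energy? How far apart do those numbers lie?

We start with the height of the saddle point. What follows is electronic energy at B3LYP-D3(BJ)/def2-SVP in the gas phase, with each barrier counted from the separated molecules, wherever nothing else is named. For the climb from the two reactants, the calculation gives a 16.9 kcal/mol barrier above the separated molecules, in electronic energy at B3LYP-D3(BJ)/def2-SVP in the gas phase. Now we take the single points, one name at a time. The first assigns this saddle point a 16.8 kcal/mol barrier above the separated molecules, in electronic energy at PBE0-D3(BJ)/def2-SVP//B3LYP-D3(BJ)/def2-SVP in the gas phase. The second assigns it a 20.0 kcal/mol barrier above the separated molecules, in electronic energy at ωB97X-D/def2-SVP//B3LYP-D3(BJ)/def2-SVP in the gas phase.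

Now we turn to the other end of the path, the product `CC[C@H]1N=N[C@H](C(C)=O)C1(C)C` set against the two reactants. Here we begin with a -24.6 kcal/mol reaction energy between the separate, relaxed molecules of the two sides, in electronic energy at B3LYP-D3(BJ)/def2-SVP in the gas phase. The first single point brings a -32.5 kcal/mol reaction energy between the separate, relaxed molecules of the two sides, in electronic energy at PBE0-D3(BJ)/def2-SVP//B3LYP-D3(BJ)/def2-SVP in the gas phase. The second brings a -33.3 kcal/mol reaction energy between the separate, relaxed molecules of the two sides, in electronic energy at ωB97X-D/def2-SVP//B3LYP-D3(BJ)/def2-SVP in the gas phase.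

What separates each barrier from the one at the level of the geometry? Set against B3LYP-D3(BJ)/def2-SVP, PBE0-D3(BJ)/def2-SVP//B3LYP-D3(BJ)/def2-SVP moves the barrier, counted from the separated molecules, by 0.1 kcal/mol: the two values count as about the same; both barriers are in electronic energy in the gas phase. Set against B3LYP-D3(BJ)/def2-SVP, ωB97X-D/def2-SVP//B3LYP-D3(BJ)/def2-SVP raises the barrier, counted from the separated molecules, by 3.1 kcal/mol; both barriers are in electronic energy in the gas phase.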